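Three bonds to settle in `C[C:1]1=[C:4](C2CCCC2)[CH2:6]C[CH2:7]1>>C[C:1]1=[CH:7]C[CH:6]=[C:4]1C1CCCC1.[H][H]`: H6-H7 forms, H6-C6 breaks, C7-H7 breaks. As drawn, from left to right, this step is a loss of dihydrogen from a five-membered ring (a 1,4-elimination across the ring). I read the ring. C1, C4, C6, one methylene carbon and C7 make five atoms. C1 carries the methyl group and C4 the cyclopentyl group. C6 and C7 each give up one hydrogen. The drawing then needs three changes among the ring bonds: C4-C1 drops to a single bond, C6-C4 rises to a double bond, C1-C7 rises to a double bond.

The saddle point and the minima on both sides were optimised at B3LYP-D3(BJ)/def2-SVP. Every other level is a single point on those geometries. What does each level give for this one saddle point? How far does each number stand from the one at the geometry's own level? I need a convention before I answer. For what comes, unless the sentence names something else, read every energy as electronic energy at B3LYP-D3(BJ)/def2-SVP in the gas phase and every barrier as measured from the reactant at its lowest located minimum.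

I begin with the barrier, and the loss of dihydrogen costs a barrier that comes to 66.6 kcal/mol above the reactant at its lowest located minimum, in electronic energy at B3LYP/6-31G(d)//B3LYP-D3(BJ)/def2-SVP in the gas phase. I note next a barrier that comes to 64.1 kcal/mol above the reactant at its lowest located minimum, in electronic energy at B3LYP-D3(BJ)/6-31G(d)//B3LYP-D3(BJ)/def2-SVP in the gas phase. The geometry's own level stands here: a barrier that comes to 61.3 kcal/mol above the reactant at its lowest located minimum, in electronic energy at B3LYP-D3(BJ)/def2-SVP in the gas phase. I move on and write down a barrier that comes to 66.5 kcal/mol above the reactant at its lowest located minimum, in electronic energy at M06-2X/6-311+G(d,p)//B3LYP-D3(BJ)/def2-SVP in the gas phase. The last of the five is a barrier that comes to 66.8 kcal/mol above the reactant at its lowest located minimum, in electronic energy at ωB97X-D/def2-TZVP//B3LYP-D3(BJ)/def2-SVP in the gas phase.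

Now the two ends of the step, the ring with its two double bonds plus dihydrogen against the reactant. I start again in the same order, with a reaction energy of 32.7 kcal/mol between the separate, relaxed molecules of the two sides, in electronic energy at B3LYP/6-31G(d)//B3LYP-D3(BJ)/def2-SVP in the gas phase. Then I have a reaction energy of 33.0 kcal/mol between the separate, relaxed molecules of the two sides, in electronic energy at B3LYP-D3(BJ)/6-31G(d)//B3LYP-D3(BJ)/def2-SVP in the gas phase. Third comes a reaction energy of 32.4 kcal/mol between the separate, relaxed molecules of the two sides, in electronic energy at B3LYP-D3(BJ)/def2-SVP in the gas phase. Fourth I write a reaction energy of 31.9 kcal/mol between the separate, relaxed molecules of the two sides, in electronic energy at M06-2X/6-311+G(d,p)//B3LYP-D3(BJ)/def2-SVP in the gas phase. I close this list with a reaction energy of 33.7 kcal/mol between the separate, relaxed molecules of the two sides, in electronic energy at ωB97X-D/def2-TZVP//B3LYP-D3(BJ)/def2-SVP in the gas phase.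

Back to the saddle point, for the differences, one level at a time. With B3LYP-D3(BJ)/def2-SVP as the reference, B3LYP/6-31G(d)//B3LYP-D3(BJ)/def2-SVP gives a barrier, counted from the reactant at its lowest located minimum, that is 5.3 kcal/mol higher, in electronic energy in the gas phase. Then the next one. With B3LYP-D3(BJ)/def2-SVP as the reference, B3LYP-D3(BJ)/6-31G(d)//B3LYP-D3(BJ)/def2-SVP gives a barrier, counted from the reactant at its lowest located minimum, that is 2.8 kcal/mol higher, in electronic energy in the gas phase. I go on to the third. With B3LYP-D3(BJ)/def2-SVP as the reference, M06-2X/6-311+G(d,p)//B3LYP-D3(BJ)/def2-SVP gives a barrier, counted from the reactant at its lowest located minimum, that is 5.2 kcal/mol higher, in electronic energy in the gas phase. One remains. With B3LYP-D3(BJ)/def2-SVP as the reference, ωB97X-D/def2-TZVP//B3LYP-D3(BJ)/def2-SVP gives a barrier, counted from the reactant at its lowest located minimum, that is 5.5 kcal/mol higher, in electronic energy in the gas phase.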